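Let us put the step on the board: `C[C@H:3]1[CH:6]=[C:1](c2ccc(C#N)cc2)[CH2:9][C:4]1=[O:5]>>C/[CH:3]=[CH:6]/[C:1](c1ccc(C#N)cc1)=[CH2:9].[C-:4]#[O+:5]`.

The forecaster thought of a five-membered ketone ring that should let go of its carbonyl carbon in one concerted motion. The step drawn here, read from left to right, is a cheletropic loss of carbon monoxide from a cyclic ketone to a diene.

Before we follow that thought any further, we take the drawing atom by atom. The ring of the reactant has five atoms. C3 carries the methyl group, C6 and C1 share the ring double bond, C1 also carries the aryl ring with its cyano group, C9 is a methylene, and C4 is the carbonyl carbon, joined to O5. C3-C4 and C9-C4 both break, and C4 leaves with O5 as carbon monoxide. In the open chain that remains, C3-C6 rises to a double bond, C1-C9 rises to a double bond, and C6-C1 drops to a single bond; in the carbon monoxide, C4-O5 rises to a triple bond.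

Now the forecaster's road to a barrier. The forecaster reasoned that the cost of stretching two carbon-carbon single bonds would be repaid only in part by the developing diene conjugation and the departing carbon monoxide. It reasoned that the methyl group on C3 should stabilize the partial radical or allylic character developing there, and that the aryl group on C1 should extend conjugation across the new diene. The forecaster judged that the barrier should therefore stand somewhat below that of the unsubstituted parent.

The forecaster pictured both breaking bonds stretched well beyond a single bond, with the fragments still interacting. It reasoned that C3-C4 should be a bit longer than C9-C4, since C3 should stabilize partial cleavage better than the methylene C9. With the two bonds only partly broken and the diene only partly formed, the forecaster concluded that the transition state should be central.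

Let us turn to the calculation, and to the energy first. Barriers are counted from the minimum at the reactant end of the path; unless something else is named they are given in free energy (harmonic, 1 atm), in the gas phase, at ωB97M-V/def2-TZVP//B3LYP-D3(BJ)/def2-SVP. The ring `C[C@H]1C=C(c2ccc(C#N)cc2)CC1=O` faces a barrier of 51.1 kcal/mol in free energy (harmonic, 1 atm) above the minimum at the reactant end of the path at ωB97M-V/def2-TZVP//B3LYP-D3(BJ)/def2-SVP in the gas phase. The blind forecast of 46.0 kcal/mol for the barrier in free energy (harmonic, 1 atm) above the minimum at the reactant end of the path at ωB97M-V/def2-TZVP//B3LYP-D3(BJ)/def2-SVP in the gas phase came out 5.1 kcal/mol too low. The same step carries a 15.7 kcal/mol reaction energy in free energy (harmonic, 1 atm) between the minima at the two ends of the path at ωB97M-V/def2-TZVP//B3LYP-D3(BJ)/def2-SVP in the gas phase.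

What do the two breaking bonds look like? We start on the side of the methyl group, where the calculation has C3-C4 at 1.54 Å at the reactant end of the path and C3-C4 at 2.20 Å at the transition state. The forecast of 2.30 Å for C3-C4 came out 0.10 Å too long, which counts as a hit. On the methylene side the optimised structures have C9-C4 at 1.53 Å at the reactant end of the path and C9-C4 at 2.04 Å at the transition state. The forecast of 2.18 Å for C9-C4 came out 0.14 Å too long, which counts as a hit. Setting the two side by side on the board, C3-C4 at the transition state, 2.20 Å, is longer than C9-C4, 2.04 Å.

Lengths are one view of the saddle point, and the electrons give us another. Charges are IAO charges and bond orders are Wiberg bond orders in the IAO basis, at B3LYP-D3(BJ)/def2-SVP. The two breaking bonds show a bond order of 0.35 for C3-C4 at the transition state and a bond order of 0.45 for C9-C4. Around the chain we read a bond order of 1.43 for C3-C6 and a bond order of 1.34 for C1-C9. The bond between those two has a bond order of 1.37 for C6-C1, and the carbonyl has a bond order of 2.25 for C4-O5.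

What about the departing carbon? The ring carries a charge of 0.39 e on C4 at the reactant end of the path, and next to it we write a charge of 0.20 e on C4 at the transition state. Its two neighbours go on the board as well: first a charge of -0.15 e on C3 at the reactant end of the path beside a charge of -0.09 e on C3 at the transition state, then a charge of -0.31 e on C9 at the reactant end of the path beside a charge of -0.27 e on C9 at the transition state.

That leaves the look of the transition state. How far have the two bonds travelled? C3-C4 has covered 63% of the way to its product bond order, and C9-C4 has covered 53% of the way to its product bond order. The pair shows a synchronicity of 0.92 at the transition state. Along the path the bonds change in one stage. On average the two breaking bonds stand at 58% of their change in bond order at the transition state. The blind forecast that the transition state would be central holds: the saddle point is central.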